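`CC(=O)O[C@H]1C(C)(C)[C@@H:9]2[CH:5]=[CH:2][C@H:7]1[C:3](=O)[O:6]2`

Two bonds have to break, C7-C3 and C9-O6, and nothing new gets joined between atoms that were apart: `CC(=O)O[C@H]1C(C)(C)[C@@H:9]2[CH:5]=[CH:2][C@H:7]1[C:3](=O)[O:6]2>>O=[C:3]=[O:6].CC(=O)O[C@H]1C(C)(C)[CH:9]=[CH:5][CH:2]=[CH:7]1`. The reactant `CC(=O)O[C@@H]1[C@H:7]2[CH:2]=[CH:5][C@H:9]([O:6][C:3]2=O)C1(C)C` is a bicycle with C9 and C7 as its bridgeheads. Three bridges run between these two atoms, each two atoms long: the alkene carbons C5 and C2; the cyclic ester link of O6 and C3, with C3 as the carbonyl carbon; and a saturated pair of carbons, one carrying two methyl groups and the other an acetoxy group. The first product, `O=[C:3]=[O:6]`, is carbon dioxide, built from C3, O6 and the carbonyl oxygen that C3 already carries. The second, `CC(=O)O[C@@H]1[CH:7]=[CH:2][CH:5]=[CH:9]C1(C)C`, is a cyclohexadiene, a six-membered carbon ring holding C9, C5, C2, C7 and the saturated pair.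

As drawn, from left to right, this step is a retro-Diels-Alder loss of carbon dioxide from the bicyclic adduct of a 2-pyrone and an alkene.

Going through the bonds one at a time. C7-C3 breaks, and C7-C2 rises to a double bond. C9-O6 breaks, and C5-C9 rises to a double bond. C2-C5 drops to a single bond, and it is the link between the two new double bonds of the conjugated diene. O6-C3 rises to a double bond, which leaves C3 as the central carbon of carbon dioxide. No hydrogen moves anywhere in this step.

Now for what sits on and next to these atoms. C9 carries one hydrogen, and its saturated neighbour is the carbon with the two methyl groups. C7 also carries one hydrogen, and its saturated neighbour is the carbon with the acetoxy group, bonded through the ester's single-bonded oxygen; that carbon has one hydrogen of its own. C5 and C2 each carry one hydrogen. O6 is bonded to C3 and C9 alone. The methyl groups and the acetoxy group stand on unlabelled carbons, one bond away from the bridgeheads, and each stays in the same place in the diene product, where C9 and C7 are the two ends of the diene. The two breaking bonds are different in kind: C7-C3 is a carbon-carbon bond and C9-O6 a carbon-oxygen bond.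

How far have C7-C3 and C9-O6 come at the saddle point?

At B3LYP-D3(BJ)/def2-SVP in the gas phase: electronic energies, counted from the minimum at the reactant end of the path; a bond's progress is the share made of its change in Wiberg bond order between the path's two ends.

31.7 kcal/mol is the barrier, -10.5 kcal/mol the reaction energy.

The saddle point has C7-C3 at 1.80 Å (bond order 0.58) and C9-O6 at 2.18 Å (bond order 0.28).

The 246 steps of its class, computed alike, have a median of 54% for how far the two breaking bonds have come at the saddle point, and eight of ten lie between 53% and 55%; here it is 54% on the mean: this step lies at that median.

Of these steps the half with a reaction energy of -9.5 kcal/mol or under has its saddle points at a median of 54%, the other half at 54%: within a point of each other: in this class the two halves do not part; this step is of the more downhill half.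

Its class beside two others computed alike, in the order of their median reaction energies; each gives that median and the median of how far the bonds have come at the saddle points: 33 steps of the kind a transfer of two hydrogens from a dihydroarene to an alkene, drawn as one step: -39.0 kcal/mol, 40%; this step's own class, 246 steps: -9.5 kcal/mol, 54%; 709 steps of the kind an electrocyclic ring opening of a cyclobutenone to a vinylketene: -1.0 kcal/mol, 59%.

In 0 of every 100 steps of this step's class the bond that stands in C7-C3's place is further along at the saddle point than the one in C9-O6's, in 100 the other way round; in 0 the two are level or no call can be made; in this step C9-O6 is the further along.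

A next step of this step's class has one point to allow for around the class's median: eight of ten or more of its steps keep within that. On the same geometries the more reliable ωB97M-V/def2-TZVP gives this step a barrier of 38.7 kcal/mol and a reaction energy of -6.3 kcal/mol.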